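I start with the bonds in `CCC(=O)[C:1]#[N+:8][S-:9].CN(C)C(=O)[C:6]#[N:7]>>CCC(=O)[c:1]1[n:8][s:9][c:6](C(=O)N(C)C)[n:7]1`. C1-N7 forms. S9-C6 forms. Those are the two new bonds, and I see no bond that breaks. C1-N8 and N7-C6 are drawn as triple bonds in the reactants, and both stand inside the ring of the product. Now I trace the ring. C1 is joined to N8, N8 to S9, S9 to C6, C6 to N7, and N7 back to C1, so the ring closes. I count five ring atoms. In the reactant, N8 carries a formal positive charge and S9 a formal negative one. The product carries no formal charges. The carbonyl group with its ethyl chain stays on C1. The dimethylamide group stays on C6. As drawn, from left to right, this step is a 1,3-dipolar cycloaddition of a nitrile sulfide to a cyano group.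

Two questions are open. How high is the saddle point between the separated molecules and this ring? And what happens to that number when the structures stay fixed and only the level changes? I need a convention before I can answer. Energies are given in electronic energy at ωB97M-V/def2-TZVP//B3LYP-D3(BJ)/def2-SVP in the gas phase and a barrier is counted from the separated molecules, unless something else is named.

For the saddle point, the calculation finds a barrier of 5.1 kcal/mol at ωB97M-V/def2-TZVP//B3LYP-D3(BJ)/def2-SVP in the gas phase, in electronic energy, above the separated molecules. I hold on to that number and now change the level. On the geometries optimised at B3LYP-D3(BJ)/def2-SVP, the saddle point's and those of the minima on both sides, the barrier in electronic energy above the separated molecules in the gas phase comes to 2.5 kcal/mol at B3LYP-D3(BJ)/def2-SVP, 7.1 kcal/mol at M06-2X/def2-TZVP, 6.0 kcal/mol at ωB97X-D/def2-SVP, 8.9 kcal/mol at ωB97X-D/def2-TZVP and 5.1 kcal/mol at ωB97M-V/def2-TZVP. Next I take the offsets one at a time. With B3LYP-D3(BJ)/def2-SVP as the reference, M06-2X/def2-TZVP//B3LYP-D3(BJ)/def2-SVP gives a barrier, counted from the separated molecules, that is 4.6 kcal/mol higher, in electronic energy in the gas phase. I move to the smaller basis of the next method. With B3LYP-D3(BJ)/def2-SVP as the reference, ωB97X-D/def2-SVP//B3LYP-D3(BJ)/def2-SVP gives a barrier, counted from the separated molecules, that is 3.5 kcal/mol higher, in electronic energy in the gas phase. Then comes the same method with its larger basis. With B3LYP-D3(BJ)/def2-SVP as the reference, ωB97X-D/def2-TZVP//B3LYP-D3(BJ)/def2-SVP gives a barrier, counted from the separated molecules, that is 6.4 kcal/mol higher, in electronic energy in the gas phase.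

One question remains: where does the step lead? The step shows a reaction energy of -44.6 kcal/mol at B3LYP-D3(BJ)/def2-SVP in the gas phase, in electronic energy, between the minima at the two ends of the path. It also shows a reaction energy of -52.5 kcal/mol at ωB97M-V/def2-TZVP//B3LYP-D3(BJ)/def2-SVP in the gas phase, in electronic energy, between the minima at the two ends of the path.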